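`[CH:3]#[N+:6][NH-:1].C/[CH:2]=[CH:5]/C>>C[C@@H:2]1[CH:3]=[N:6][NH:1][C@H:5]1C`

`[CH:3]#[N+:6][NH-:1].C/[CH:2]=[CH:5]/C#N>>C[C@@H:2]1[CH:3]=[N:6][NH:1][C@H:5]1C#N`

Each of the two reactions drawn here, read from left to right, is a 1,3-dipolar cycloaddition of a nitrile imine to an alkene.

Both the methyl member and the cyano member start from the same nitrile imine, `[CH:3]#[N+:6][NH-:1]`, a chain of three atoms: C3 carries one hydrogen and is triple-bonded to N6, which bears a formal positive charge, and N1 carries one hydrogen and a formal negative charge. In both, the partner is an alkene with the double bond C2-C5, and C2 carries a methyl group. Two bonds form, C3-C2 and N1-C5, and none breaks as drawn: C2-C5 drops to a single bond, and C3-N6 is drawn double in the products. The one changed group sits directly on C5, the alkene end of the new bond N1-C5: a methyl group in `C/[CH:2]=[CH:5]/C` of the methyl member, a cyano group in `C/[CH:2]=[CH:5]/C#N` of the cyano member. The products, `C[C@@H:2]1[CH:3]=[N:6][NH:1][C@H:5]1C` and `C[C@@H:2]1[CH:3]=[N:6][NH:1][C@H:5]1C#N`, are five-membered rings of C2, C3, N6, N1 and C5, each keeping the group on C5.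

Either member's barrier starts from the separated molecules; the geometries come from the gas phase for both media; gaps of 1.0 kcal/mol or less are left uncalled; every barrier below is an electronic energy at B3LYP-D3(BJ)/def2-SVP. For the methyl member the barrier in the gas phase is 6.6 kcal/mol, for the cyano member it is 2.4 kcal/mol: the two lie 4.2 kcal/mol apart, and the cyano member has the lower barrier. The barriers in a conductor-like polarizable continuum model of acetonitrile are 9.4 kcal/mol for the methyl member and 4.2 kcal/mol for the cyano member: the two lie 5.2 kcal/mol apart, and the cyano member has the lower barrier. The barriers move by +2.8 kcal/mol for the methyl member and by +1.8 kcal/mol for the cyano member between the gas phase and the conductor-like model of acetonitrile; with its sign, as the cyano member's barrier less the methyl member's, the gap reads -4.2 kcal/mol and then -5.2 kcal/mol: a move of 1.0 kcal/mol. Over 52 counted pairs, made of 65 reactions of this class, the same change of medium moves a barrier by 2.4 kcal/mol in the median and a pair's gap by 0.4 kcal/mol, sizes without sign; eight of ten gaps move by 1.1 kcal/mol or less; where the gap is called in the gas phase, in 33 pairs, the order holds in the conductor-like model of acetonitrile in 31, turns in none and is too close to call in 2; this pair is one of those counted. For a further pair of this class, the gap in the conductor-like model of acetonitrile is estimated as the gap in the gas phase, plus or minus 1.1 kcal/mol in eight cases of ten; a barrier by itself moves by 2.4 kcal/mol in the median, at least twice as far as a gap (0.4 kcal/mol); what is counted is what the change of medium does to a pair's gap, not the error of the continuum model. For this pair the gap's move is 1.0 kcal/mol: within the 1.1 kcal/mol that covers eight cases of ten; and the order stands: the lower barrier is the cyano member's in the gas phase and in the conductor-like model of acetonitrile.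

How often such an estimate holds was counted on some computed cases of the class; for further cases it may hold less often.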